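Let's put the step on the board before anything else: `C/[CH:9]=[CH:2]/CCC/[CH:6]=[CH:5]/[CH:4]=[CH:1]/Cl>>C[C@H:9]1[C@@H:2]2CCC[C@@H:6]2[CH:5]=[CH:4][C@@H:1]1Cl`

The forecaster reasoned that this one chain would react with itself, with the chlorine-bearing diene at one end and the methyl-bearing double bond at the other. As drawn, from left to right, this step is an intramolecular Diels-Alder reaction.

Read the labels with me. The diene runs C6, C5, C4, C1, with chlorine on C1. The second reacting unit is the double bond C2-C9, with a methyl group on C9. Three methylene carbons link C2 to C6. What has to change? Two bonds form, C6-C2 and C1-C9. C2-C9 drops to a single bond, and so do C6-C5 and C4-C1, while C5-C4 gains double-bond character. The product as drawn carries a six-membered ring fused to a five-membered ring, with the chlorine and the methyl group on neighbouring ring carbons.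

How high should the climb be? The forecaster reasoned that the double bond would be unactivated with its methyl group. It reasoned that the chlorine on C1 would polarize the diene only mildly. The forecaster concluded that the electronic drive would be weak, and that the barrier should resemble that of a neutral hydrocarbon reaction. The forecaster argued that the tether would lower the free-energy cost, since it would spare translational and rotational freedom. It thought that folding the tether would raise the cost again, and that the substituents at both ends of C1-C9 would do the same. The forecaster judged that balance and named one figure for the free-energy barrier.

And the two new bonds, what should you look for there? The forecaster reasoned that the tether would hold C6-C2 in place and make it the shorter bond. C1-C9 was expected to be the longer, since it would join the chlorine-bearing carbon to the methyl-bearing carbon. Where should the saddle point sit on the path? The forecaster inferred that neither bond would be close to its final length. The forecaster pictured a central transition state, midway between reactant and product.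

Now you open the calculation. One convention comes ahead of any energy: here the level is ωB97M-V/def2-TZVP//B3LYP-D3(BJ)/def2-SVP in the gas phase, energies are told in free energy (low modes after Grimme, 1 M) and a barrier is measured from the minimum at the reactant end of the path, save where something else is named.

So how high is the climb? The calculation arrives at a barrier of 29.1 kcal/mol above the minimum at the reactant end of the path, in free energy (low modes after Grimme, 1 M) at ωB97M-V/def2-TZVP//B3LYP-D3(BJ)/def2-SVP in the gas phase. The blind forecast of 32.0 kcal/mol for the barrier in free energy (low modes after Grimme, 1 M) above the minimum at the reactant end of the path at ωB97M-V/def2-TZVP//B3LYP-D3(BJ)/def2-SVP in the gas phase lies 2.9 kcal/mol over the calculated value. The reaction as a whole comes out with a -34.2 kcal/mol reaction energy between the minima at the two ends of the path, in free energy (low modes after Grimme, 1 M) at ωB97M-V/def2-TZVP//B3LYP-D3(BJ)/def2-SVP in the gas phase.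

Now look at the saddle point itself. Its ring fusion is cis. Start with C6-C2. The optimised structure has C6-C2 measuring 2.23 Å at the transition state, with C6-C2 measuring 1.56 Å at the product end of the path for comparison. The blind forecast of 2.15 Å for C6-C2 at the transition state is 0.08 Å shorter than the calculated value and counts as a hit.

Then comes C1-C9, the bond between the chlorine-bearing and methyl-bearing carbons. In the computed geometry you find C1-C9 measuring 2.27 Å, with C1-C9 measuring 1.53 Å at the product end of the path for comparison. For this second distance, the blind forecast of 2.35 Å for C1-C9 at the transition state is 0.08 Å longer than the calculated value and counts as a hit. Side by side, C1-C9 at the transition state, 2.27 Å, is longer than C6-C2, 2.23 Å.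

How far have the two bonds come at that point? You need a yardstick here, and bond orders are Wiberg bond orders in the IAO basis and charges are IAO charges, at B3LYP-D3(BJ)/def2-SVP. The new bonds appear as C6-C2 with a bond order of 0.36 at the transition state and C1-C9 with a bond order of 0.35. Around them stand C5-C4 with a bond order of 1.40, C6-C5 with a bond order of 1.46 and C4-C1 with a bond order of 1.46. The double bond of the second unit shows C2-C9 with a bond order of 1.48. In terms of progress, C6-C2 stands at 37% of its change in bond order, and C1-C9 stands at 35% of its change in bond order. C6-C2 and C1-C9 are about equally far along at the transition state, and the two forming bonds have made 36% of their change in bond order on average at the transition state.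

And the path as a whole? The path runs in one stage, and along the path C6-C2 and C1-C9 change together. As for the place of the saddle point on that path, the blind forecast that the transition state would be central does not hold: the saddle point is early.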